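Let us start by drawing the two molecules side by side on the board, `ClC=[C:6]=[O:1]` on the left and `O=[C:5]=[CH:9]C(F)(F)F` on the right. Both are ketenes, each with a central carbon doubly bonded to an oxygen and to a terminal carbon. In the left molecule the central carbon is C6 and its oxygen is O1, and the chlorine sits on the terminal carbon next to C6. In the right molecule the central carbon is C5, and the terminal carbon is C9, which carries one hydrogen and the trifluoromethyl group. That group sits on C9, next door to C5.

Now the far side of the arrow, `O=[C:5]1[O:1]/[C:6](=C\Cl)[C@H:9]1C(F)(F)F`. We count a four-membered ring there. Going round it we meet C5, O1, C6 and C9. C5 keeps its own oxygen as a carbonyl, and the carbon with the chlorine stands outside the ring, double-bonded to C6. Comparing the two sides, two bonds form, the new bonds C9-C6 and C5-O1. Each of them joins an atom of one ketene to an atom of the other. Of the old double bonds, C9-C5 drops to a single bond and C6-O1 drops to a single bond. As drawn, from left to right, this step is a [2+2] cycloaddition of two ketenes to a 4-alkylidene beta-lactone (the diketene type).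

Three questions go on the board: where the top of the path lies, how high it is, and whether the two new bonds change together. We now follow a forecaster who had only these structures. The forecaster reasoned that the two bonds would form with unequal progress, given orthogonal pi systems. It expected the carbon-carbon bond to carry the decisive orbital interaction. C9 should reach toward C6 with its nucleophilic lobe, and C6 should act as the electrophilic site of its cumulene. The chlorine should make C6 more electron poor, and it should help O1 take on negative charge during the growth of C9-C6. The trifluoromethyl group should sharpen the electrophilicity of C5, and O1 would then close onto C5 readily. The forecaster concluded that C9-C6 would change before C5-O1. It expected C5-O1 to close on the far side of the transition state. The forecaster pictured a path in two stages through a single transition state. The forecaster judged that one bond well along and the other still distant would place the transition state in a central position. It also guessed a value for the barrier above the complex of the two partners.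

Let us walk the path from the reactant end. For this walk, what follows is electronic energy at B3LYP-D3(BJ)/def2-SVP in the gas phase wherever nothing else is named, with each barrier counted from the complex of the two partners. By bond order is meant the Wiberg bond order in the IAO basis, by charge the IAO charge.

We make a stop on the climb. Two atom pairs deserve our eyes, C9-C6 and C5-O1. 24% into the stretch of the path in which the bonds change, the electronic energy at B3LYP-D3(BJ)/def2-SVP in the gas phase stands at 18.9 kcal/mol above the complex of the two partners; C9-C6 is 2.04 Å long (bond order 0.28), C5-O1 is 2.67 Å long (0.05).

Where is the top of this climb? The transition state lies at 44% of the stretch of the path in which the bonds change. The calculation finds a barrier in electronic energy above the complex of the two partners at B3LYP-D3(BJ)/def2-SVP in the gas phase that comes to 24.3 kcal/mol. Beside it stands a barrier in electronic energy above the complex of the two partners at ωB97M-V/def2-TZVP//B3LYP-D3(BJ)/def2-SVP in the gas phase that comes to 24.9 kcal/mol. On the height of that saddle, the blind forecast of 22.0 kcal/mol for the barrier in electronic energy above the complex of the two partners at B3LYP-D3(BJ)/def2-SVP in the gas phase came out 2.3 kcal/mol too low.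

And how do the two bonds compare at the top? At the transition state, C9-C6 is further along than C5-O1. The blind forecast that the transition state would be central holds: judged by how far the bond changes have come, the transition state is central.

Do the two bonds change together or one after the other? Each bond has its own place on the path to mark. C9-C6 is half changed at 35% of the stretch of the path in which the bonds change, and C5-O1 is half changed at 71% of that stretch. As for the sequence, the blind forecast that C9-C6 would change before C5-O1 along the path holds: along the path C9-C6 changes before C5-O1. Regarding the shape of the profile, the forecast that the path would run in two stages does not hold: the path runs in one stage.

We go over the top now and look at the same two atom pairs once more. 74% into the stretch of the path in which the bonds change, the electronic energy at B3LYP-D3(BJ)/def2-SVP in the gas phase stands at 11.8 kcal/mol above the complex of the two partners; C9-C6 is 1.54 Å long (bond order 0.90), C5-O1 is 1.87 Å long (0.54). At 74% of that stretch the path is not yet at its end: the energy there lies 39.1 kcal/mol above the minimum at the product end of the path. The calculation gives a -27.3 kcal/mol reaction energy in electronic energy between the minima at the two ends of the path at B3LYP-D3(BJ)/def2-SVP in the gas phase.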